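The groups at the reacting atoms can be read straight from the drawn reaction, `O=[C:9]=[CH:1]Cl.C[Si](C)(C)OC[CH:6]=[O:7]>>C[Si](C)(C)OC[C@@H:6]1[C@@H:1](Cl)[C:9](=O)[O:7]1`. One partner, `O=[C:9]=[CH:1]Cl`, is chloroketene. Its C1 bears one chlorine atom and one hydrogen atom and is doubly bonded to C9, and C9 has as its other neighbour a single oxygen atom, also joined by a double bond. The other partner, `C[Si](C)(C)OC[CH:6]=[O:7]`, is an aldehyde. Its carbonyl carbon C6 is doubly bonded to O7 and bears one hydrogen atom and a methylene group. That methylene group is joined to an oxygen atom carrying a trimethylsilyl group, and this places a silyl ether next to the reacting carbon C6. The chlorine thus stands directly on a reacting atom, whereas the silyl ether oxygen stands one carbon away from one.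

The step drawn here, read from left to right, is a [2+2] cycloaddition of a ketene with a carbonyl compound to a beta-lactone.

Two bonds form in this step. C1-C6 is a new bond, between the chlorine-bearing carbon of the ketene and the aldehyde carbon. C9-O7 is a new bond, between the central carbon of the ketene and the aldehyde oxygen. C1-C9 drops to a single bond, and C6-O7 drops to a single bond. No bond is drawn as breaking, and every atom of both partners reappears in the product, `C[Si](C)(C)OC[C@H:6]1[O:7][C:9](=O)[C@@H:1]1Cl`. The neighbours of the labelled atoms can be counted on the drawings: C1 has three in the ketene and four in the product, C6 has three in the aldehyde and four in the product, C9 has two and then three, and O7 has one and then two.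

The ring of the product has four members. It runs through C6, C1, C9 and O7. The oxygen that stood on C9 in the ketene is now the lactone carbonyl oxygen, outside the ring. In the product C1 still carries its chlorine and hydrogen atoms, and C6 still carries its hydrogen atom and the methylene group with the silyl ether. Both C1 and C6 are stereocentres with a defined configuration as drawn, and this account treats that one stereoisomer alone.

Energies are electronic, at B3LYP-D3(BJ)/def2-SVP in the gas phase, counted from the complex of the two partners; how far a bond has come means the share made of its change in Wiberg bond order between the path's two ends. 18.4 kcal/mol up to the saddle point, -32.6 kcal/mol from end to end of the path. The saddle point in numbers: C1-C6 2.23 Å (bond order 0.30) and C9-O7 1.87 Å (bond order 0.36). At the saddle point the two forming bonds have come 33% of their way on the mean; its class, 342 steps computed alike, has a median of 34%, with eight of ten from 29% to 41%: this step lies inside that span. Of these steps the half with a reaction energy of -30.7 kcal/mol or under has its saddle points at a median of 32%, the other half at 36%: 4 points apart, the more downhill half the less far along, but step by step the tie is weak (a correlation of +0.33 between reaction energy and progress; under +0.50): in this class the two halves do not part clearly; this step is of the more downhill half. From class to class: of the 87 classes computed alike, the third whose median reaction energies are the most downhill (-107.9 kcal/mol to -31.5 kcal/mol) has its classes' saddle points at a median of 27%, the middle third 39%, the third at the uphill end (-9.5 kcal/mol to +39.7 kcal/mol) 51%; this step's class, at -30.7 kcal/mol, is of the middle third; for related steps textbooks know this direction, the more downhill the earlier the saddle point, as the Hammond postulate. Within 7 points of the median of this step's class: there lie eight of ten or more of its steps, and so much a next step of the class has to allow for.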